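Which bonds have to be made and broken when the azide on this pyridine closes onto the ring, and what barrier does the step carry?

The bonds in question all lie among the labelled atoms of the step: `COC(=O)Cc1cc[n:7][c:9]([N:8]=[N+:5]=[N-:6])c1>>COC(=O)Cc1cc[n:7]2[c:9](c1)[n:8][n:5][n:6]2`. The step drawn here, read from left to right, is an azide-tetrazole ring closure.

One bond forms, N7-N6, and none of the drawn bonds breaks. C9-N8 gains double-bond character. N5-N6 is drawn as a double bond in the azide, and those two atoms stay bonded in the new ring.

Now the reactant, atom by atom. It is a pyridine with two substituents. N7 is the ring nitrogen and bears no substituent. C9 is the ring carbon next to N7, and it carries the azide through N8. The azide is an open chain of three nitrogens: N8 is bonded to C9, N5 is the middle atom with a formal positive charge, and N6 is the end atom with a formal negative charge. The second substituent stands on the ring carbon opposite N7: a methylene group that carries a methyl ester. That side chain holds no labelled atom, and none of its bonds changes. Along the chain, N6 and N7 are separated by N5, N8 and C9, so the new bond closes a ring of five atoms.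

The product has that five-membered ring, made of N7, C9, N8, N5 and N6, fused to the six-membered ring through the shared atoms N7 and C9. N7 now bears three ring bonds, and the product as drawn has no formal charges. Reactant and product are isomers.

Gas phase, electronic energies, barriers from the reactant at its lowest located minimum; the geometries come from B3LYP-D3(BJ)/def2-SVP. At B3LYP-D3(BJ)/def2-SVP this step's barrier is 20.2 kcal/mol, at ωB97M-V/def2-TZVP 20.0 kcal/mol: a move by -0.2 kcal/mol. Of its class 355 steps are computed alike: for them that move has a median of -0.4 kcal/mol, and eight of ten lie between -1.0 kcal/mol and +0.8 kcal/mol: this step lies inside that span. Between B3LYP-D3(BJ)/def2-SVP and ωB97M-V/def2-TZVP the class's median move is small, -0.4 kcal/mol: on a next step of this class computed alike it is the allowance that counts: 1.2 kcal/mol around the barrier at B3LYP-D3(BJ)/def2-SVP with the median added, as in eight of ten or more of these steps. Tried on this step: 19.8 kcal/mol expected, 20.0 kcal/mol found at ωB97M-V/def2-TZVP: off by 0.2 kcal/mol, inside the allowance.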